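How high is the barrier of this step, when different numbers get quoted for one and the same saddle point?

Start with the drawing: `N#C/[CH:8]=[CH:4]/[CH:1]=[CH2:2].CC(=O)[C:5]#[CH:3]>>CC(=O)[C:5]1=[CH:3][C@H:8](C#N)[CH:4]=[CH:1][CH2:2]1`. A cyano group sits on C8, at one end of the four-carbon chain C8, C4, C1, C2, and C2 at the other end is a bare methylene end. In the alkyne, an acetyl group sits on C5 and C3 carries a hydrogen. The new bonds are C2-C5 and C8-C3, and they close a six-membered ring. C2-C1 and C4-C8 drop to single bonds, C1-C4 rises to a double bond, and C5-C3 drops to a double bond.

As drawn, from left to right, this step is a Diels-Alder reaction with an alkyne as the dienophile. Turning an acyl group about its bond to the alkyne carbon can give more than one saddle point, and only one of them is given here, so its barrier is not shown to be the lowest; in a check of twelve reactions of ester and ketone alkynes (b3lyp-d3bj with def2-svp, three starts each, one group turned) two or three were found, the next about as high as the lowest on ten.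

Before any calculation, what might one say from these structures? The forecaster reasoned that the acetyl group would make the alkyne a good partner for a diene. It reasoned that the cyano group would work against the flow of electrons from diene to alkyne. The forecaster judged that pairing C8 with C3 would be less favourable than the alternative, and that this would add slightly to the barrier. It argued that alkynes should give somewhat higher barriers than alkenes. From these points the forecaster inferred its figure for the barrier. The forecaster expected a strongly negative reaction energy from turning pi bonds into sigma bonds. It reasoned that the cyano group would lose conjugation at a tetrahedral C8 and give part of that energy back. It assumed that the acetyl group would keep its conjugation with the C5-C3 double bond of the product.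

Now to the calculation, and let us fix the convention: the setting, unless another is named: electronic energy, ωB97M-V/def2-TZVP//B3LYP-D3(BJ)/def2-SVP, the gas phase, with a barrier measured from the separated molecules. The saddle point carries an 18.1 kcal/mol barrier in electronic energy above the separated molecules at ωB97M-V/def2-TZVP//B3LYP-D3(BJ)/def2-SVP in the gas phase. For that barrier, the blind forecast of 23.0 kcal/mol for the barrier in electronic energy above the separated molecules at ωB97M-V/def2-TZVP//B3LYP-D3(BJ)/def2-SVP in the gas phase proved 4.9 kcal/mol too high.

You can also count from another place. Start from the minimum at the reactant end of the path, and the climb comes out as a 21.6 kcal/mol barrier in electronic energy above the complex of the two partners at ωB97M-V/def2-TZVP//B3LYP-D3(BJ)/def2-SVP in the gas phase.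

The two zeros can be compared at the level of the geometries too. Counted from the complex of the two partners the barrier in electronic energy at B3LYP-D3(BJ)/def2-SVP in the gas phase is 6.3 kcal/mol higher than counted from the separated molecules. Keep basis-set superposition in mind: with a double-zeta basis, partners that sit close use each other's basis functions, so the complex and the saddle point both come out a few kcal/mol too low relative to the separated molecules.

Next, hold the structures fixed and change the method. Keeping the structures of the saddle point and of the minima on both sides as B3LYP-D3(BJ)/def2-SVP gave them, the barrier in electronic energy above the separated molecules in the gas phase is 12.9 kcal/mol at B3LYP-D3(BJ)/def2-SVP, 15.4 kcal/mol at B3LYP-D3(BJ)/def2-TZVP, 17.5 kcal/mol at M06-2X/def2-TZVP, 16.9 kcal/mol at ωB97X-D/def2-SVP and 18.1 kcal/mol at ωB97M-V/def2-TZVP. Going from B3LYP-D3(BJ)/def2-SVP to B3LYP-D3(BJ)/def2-TZVP//B3LYP-D3(BJ)/def2-SVP, in electronic energy in the gas phase, raises the barrier, counted from the separated molecules, by 2.5 kcal/mol. In the same way, going from B3LYP-D3(BJ)/def2-SVP to M06-2X/def2-TZVP//B3LYP-D3(BJ)/def2-SVP, in electronic energy in the gas phase, raises the barrier, counted from the separated molecules, by 4.6 kcal/mol. Finally for the method, going from B3LYP-D3(BJ)/def2-SVP to ωB97X-D/def2-SVP//B3LYP-D3(BJ)/def2-SVP, in electronic energy in the gas phase, raises the barrier, counted from the separated molecules, by 4.0 kcal/mol.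

That leaves the question of where the step leads. The path ends at a -60.4 kcal/mol reaction energy in electronic energy between the minima at the two ends of the path at ωB97M-V/def2-TZVP//B3LYP-D3(BJ)/def2-SVP in the gas phase. The method of the geometries gives a -58.2 kcal/mol reaction energy in electronic energy between the minima at the two ends of the path at B3LYP-D3(BJ)/def2-SVP in the gas phase. The calculation adds a -64.0 kcal/mol reaction energy in electronic energy between the separate, relaxed molecules of the two sides at ωB97M-V/def2-TZVP//B3LYP-D3(BJ)/def2-SVP in the gas phase. The blind forecast of -43.0 kcal/mol for the reaction energy in electronic energy between the separate, relaxed molecules of the two sides at ωB97M-V/def2-TZVP//B3LYP-D3(BJ)/def2-SVP in the gas phase proved 21.0 kcal/mol too high.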